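Notes to self on the azide pair.

`COC(=O)c1cn[c:5]([N:8]=[N+:9]=[N-:1])[n:4]c1>>COC(=O)c1cn[c:5]2[n:8][n:9][n:1][n:4]2c1`

`c1ccc(-c2cn[c:5]([N:8]=[N+:9]=[N-:1])[n:4]c2)cc1>>c1ccc(-c2cn[c:5]3[n:8][n:9][n:1][n:4]3c2)cc1`

The pair shown is made of two reactions of a single class: each time, from left to right as drawn, an azide-tetrazole ring closure.

Same in both: a six-membered pyrimidine ring carrying an azide chain on the carbon between its two nitrogens. The labels are shared as well. C5 is that carbon, N4 is one ring nitrogen next to it, and the chain runs N8, N9, N1 outward from C5, with N1 as the terminal atom.

Left-hand side of each reaction: one molecule, the open azide, with a formal plus on N9 and a formal minus on N1. Right-hand side: again one molecule, now with no formal charges. The new bond is N4-N1, which ties the end of the chain back to the ring nitrogen. The ring it closes holds C5, N8, N9, N1 and N4. Drawn whole, the right-hand side is a five-membered tetrazole ring fused to the six-membered ring. C5-N8, single on the left, gains double-bond character. No bond is gone: every link between atoms on the left is still there on the right.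

Now the one changed group. The methoxycarbonyl member has an ester group, joined through its carbonyl carbon, on the ring carbon across from C5; the phenyl member has a phenyl ring on that same carbon. That carbon is bonded to neither C5 nor N4: one ring carbon stands between it and N4, so the group sits further off from the atoms whose bonds change, on both sides of each reaction.

For both members the reaction energy is taken between the reactant and the product, each at its lowest located minimum, right-hand side less left-hand side; reaction energies are ranked with their signs, the more negative being the lower, and not ranked at 1.0 kcal/mol or less apart; the structures of reactants and products were optimised once, in the gas phase, and both media use them; the four reaction energies are electronic energies, computed at B3LYP-D3(BJ)/def2-SVP.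

In the gas phase the reaction energy of the methoxycarbonyl member is 6.9 kcal/mol and that of the phenyl member 6.1 kcal/mol; the two differ by 0.8 kcal/mol: too close to call.

The methoxycarbonyl member has a reaction energy of 1.4 kcal/mol in a conductor-like polarizable continuum model of acetonitrile, the phenyl member one of 0.0 kcal/mol: the phenyl member is lower in reaction energy by 1.4 kcal/mol.

Subtracting the methoxycarbonyl member's reaction energy from the phenyl member's gives the energy of a formal exchange: the phenyl member's reaction forwards, the methoxycarbonyl member's backwards.

Putting the conductor-like model of acetonitrile in place of the gas phase shifts the methoxycarbonyl member's reaction energy by -5.5 kcal/mol and the phenyl member's by -6.1 kcal/mol; the difference reads -0.8 kcal/mol in the gas phase and -1.4 kcal/mol in the conductor-like model of acetonitrile and so changes by 0.6 kcal/mol.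

The count for this class covers 217 pairs built from 176 reactions: this change of medium shifts a reaction energy by 5.8 kcal/mol and the difference within a pair by 0.4 kcal/mol, median sizes; in eight pairs out of ten the difference changes by at most 0.7 kcal/mol; for the 57 pairs that can be ranked in the gas phase, the ranking in the conductor-like model of acetonitrile is the same in 43, reversed in none and too close to call in 14; the pairs counted for the class include this pair.

In the case of one more pair from this class, the difference in the conductor-like model of acetonitrile can be put equal to the one in the gas phase, a rule that is off by 0.7 kcal/mol or less eight times out of ten; the lower member stays the lower in 43 of 57 pairs that can be ranked; for a single reaction energy the median shift is 5.8 kcal/mol: at least twice a difference's 0.4 kcal/mol; the accuracy of the continuum model is not what these counts test.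

This pair's own difference changes by 0.6 kcal/mol between the two settings, within the rule's 0.7 kcal/mol; and a ranking is possible in the conductor-like model of acetonitrile (the phenyl member lower) but not in the gas phase.

How often such an estimate holds was counted on some computed cases of the class; for further cases it may hold less often.

The gas-phase reaction energies are better taken from ωB97M-V/def2-TZVP, which on the same geometries gives +1.8 kcal/mol for the methoxycarbonyl member and +0.7 kcal/mol for the phenyl member. In acetonitrile that makes -3.7 kcal/mol for the methoxycarbonyl member, which is downhill, not uphill.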